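The question: how high is the barrier of the step `C[C@H:8]1[O:5][C:3](=O)[CH2:4][CH:1]=[C:2]1c1cccc(C#N)c1>>C/[CH:8]=[C:2](\c1cccc(C#N)c1)[CH:1]=[CH2:4].O=[C:3]=[O:5]`, and from what, at which level and in which medium is that height counted?

C4-C3 and C8-O5 are the two bonds that have to break. C4-C1 rises to a double bond, C2-C8 rises to a double bond, and O5-C3 rises to a double bond, while C1-C2 drops to a single bond. The reactant is a six-membered ring with one oxygen atom in it. C3 carries the carbonyl oxygen, C8 carries a methyl group, and C2 carries a benzene ring with a cyano group. Once both bonds are broken, C3 leaves with its two oxygen atoms as carbon dioxide, and the four carbons C4, C1, C2 and C8 remain as one open chain.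

As drawn, from left to right, this step is a retro-hetero-Diels-Alder loss of carbon dioxide from a 3,6-dihydro-2-pyranone to a diene.

Three questions are open. How high does the saddle point stand? From which minimum does the count start? How far does the figure move when the level of theory changes, and when a continuum replaces the gas phase?

For the height, a convention comes first: what follows is electronic energy at ωB97M-V/def2-TZVP on geometries from B3LYP-D3(BJ)/def2-SVP in the gas phase wherever nothing else is named, with each barrier counted from the reactant at its lowest located minimum. The calculation arrives at a 42.5 kcal/mol barrier in electronic energy above the reactant at its lowest located minimum at ωB97M-V/def2-TZVP//B3LYP-D3(BJ)/def2-SVP in the gas phase.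

Now the starting point. One molecule enters this step, and the path itself begins at a minimum of its own. Counted from there, the step has a 42.3 kcal/mol barrier in electronic energy above the minimum at the reactant end of the path at ωB97M-V/def2-TZVP//B3LYP-D3(BJ)/def2-SVP in the gas phase.

Next comes the level of theory, with the geometries held as they are. On the geometries optimised at B3LYP-D3(BJ)/def2-SVP, the saddle point's and those of the minima on both sides, the barrier in electronic energy above the reactant at its lowest located minimum in the gas phase comes to 37.1 kcal/mol at B3LYP-D3(BJ)/def2-SVP, 46.1 kcal/mol at M06-2X/6-31G(d), 39.5 kcal/mol at PBE0-D3(BJ)/def2-TZVP, 40.4 kcal/mol at ωB97X-D/6-311+G(d,p) and 42.5 kcal/mol at ωB97M-V/def2-TZVP.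

Each of the other levels can also be placed against the level that supplied the geometries. Set against B3LYP-D3(BJ)/def2-SVP, PBE0-D3(BJ)/def2-TZVP//B3LYP-D3(BJ)/def2-SVP raises the barrier, counted from the reactant at its lowest located minimum, by 2.4 kcal/mol, both in electronic energy in the gas phase. In the same way, set against B3LYP-D3(BJ)/def2-SVP, ωB97X-D/6-311+G(d,p)//B3LYP-D3(BJ)/def2-SVP raises the barrier, counted from the reactant at its lowest located minimum, by 3.3 kcal/mol, both in electronic energy in the gas phase. The third comparison runs alike: set against B3LYP-D3(BJ)/def2-SVP, M06-2X/6-31G(d)//B3LYP-D3(BJ)/def2-SVP raises the barrier, counted from the reactant at its lowest located minimum, by 9.0 kcal/mol, both in electronic energy in the gas phase.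

The medium comes last, with two continuum models for each of two solvents. Going from the gas phase to a conductor-like polarizable continuum model of acetonitrile at B3LYP-D3(BJ)/def2-SVP, in electronic energy, lowers the barrier, counted from the reactant at its lowest located minimum, by 2.2 kcal/mol. With the second model of that solvent, going from the gas phase to the SMD (solvation model based on density) continuum model of acetonitrile at B3LYP-D3(BJ)/def2-SVP, in electronic energy, lowers the barrier, counted from the reactant at its lowest located minimum, by 1.8 kcal/mol. The other solvent is treated in the same two ways. Going from the gas phase to a conductor-like polarizable continuum model of toluene at B3LYP-D3(BJ)/def2-SVP, in electronic energy, lowers the barrier, counted from the reactant at its lowest located minimum, by 1.1 kcal/mol. Finally, going from the gas phase to the SMD (solvation model based on density) continuum model of toluene at B3LYP-D3(BJ)/def2-SVP, in electronic energy, moves the barrier, counted from the reactant at its lowest located minimum, by 0.8 kcal/mol, which counts as about the same.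

Where does the step lead? It ends in the open chain and carbon dioxide. The step has a 0.8 kcal/mol reaction energy in electronic energy between the minima at the two ends of the path at B3LYP-D3(BJ)/def2-SVP in the gas phase. It also has a 1.7 kcal/mol reaction energy in electronic energy between the minima at the two ends of the path at ωB97M-V/def2-TZVP//B3LYP-D3(BJ)/def2-SVP in the gas phase.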